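`COC(=O)[C:3](C)=[N+:5]=[N-:6].[CH2:9]=[CH2:7]`

What has to be known before a barrier can be quoted for this step? To begin with, the ring in which the bonds change: at the saddle point the reacting atoms C3, N5, N6, C7 and C9 form a ring of five atoms, with the ester carbonyl group turned s-trans to the C3-N5 bond.

The structures tell where that ring comes from. In `COC(=O)[C:3](C)=[N+:5]=[N-:6]` the carbon C3 carries a methyl group and a methyl ester group and is joined to N5, which bears the formal positive charge; N6, at the end of the chain, bears the negative one. The partner is `[CH2:9]=[CH2:7]`, with two methylene ends, C9 and C7. In the product `COC(=O)[C@:3]1(C)[N:5]=[N:6][CH2:7][CH2:9]1` two new bonds are drawn: C3-C9 forms, and N6-C7 forms. C3-N5 drops to a single bond, and C9-C7 drops to a single bond. The formal charges on the two nitrogen atoms are gone in the product as drawn.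

How high is the saddle point above the two molecules? A number of that kind needs its conventions stated. Here the level is B3LYP-D3(BJ)/def2-SVP in the gas phase and the energies are given in electronic energy, unless something else is named; a barrier is counted from the separated molecules. The saddle point and the minima on both sides were optimised at that level; every other level named below is a single point on those structures. For the climb to the saddle point the calculation gives a 13.1 kcal/mol barrier in electronic energy above the separated molecules at B3LYP-D3(BJ)/def2-SVP in the gas phase.

What does the same step cost at the other four levels, and how far does each number stand from the one just given? The barriers come before the shifts. The single points begin with an 18.3 kcal/mol barrier in electronic energy above the separated molecules at B3LYP/6-31G(d)//B3LYP-D3(BJ)/def2-SVP in the gas phase. Then comes a 19.9 kcal/mol barrier in electronic energy above the separated molecules at B3LYP/def2-SVP//B3LYP-D3(BJ)/def2-SVP in the gas phase. After that the computed value is a 16.0 kcal/mol barrier in electronic energy above the separated molecules at ωB97X-D/def2-SVP//B3LYP-D3(BJ)/def2-SVP in the gas phase. The series closes with an 18.6 kcal/mol barrier in electronic energy above the separated molecules at ωB97X-D/def2-TZVP//B3LYP-D3(BJ)/def2-SVP in the gas phase.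

And how is the product placed against the separated reactants? The optimised structures yield a -28.9 kcal/mol reaction energy in electronic energy between the separate, relaxed molecules of the two sides at B3LYP-D3(BJ)/def2-SVP in the gas phase. The single points bring a -26.2 kcal/mol reaction energy in electronic energy between the separate, relaxed molecules of the two sides at B3LYP/6-31G(d)//B3LYP-D3(BJ)/def2-SVP in the gas phase and a -22.6 kcal/mol reaction energy in electronic energy between the separate, relaxed molecules of the two sides at B3LYP/def2-SVP//B3LYP-D3(BJ)/def2-SVP in the gas phase. Beside these stand a -36.2 kcal/mol reaction energy in electronic energy between the separate, relaxed molecules of the two sides at ωB97X-D/def2-SVP//B3LYP-D3(BJ)/def2-SVP in the gas phase and a -31.8 kcal/mol reaction energy in electronic energy between the separate, relaxed molecules of the two sides at ωB97X-D/def2-TZVP//B3LYP-D3(BJ)/def2-SVP in the gas phase.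

Which way, and by how much, does each level differ from the starting one in the barrier? In the same order as before: set against B3LYP-D3(BJ)/def2-SVP, B3LYP/6-31G(d)//B3LYP-D3(BJ)/def2-SVP raises the barrier, counted from the separated molecules, by 5.2 kcal/mol, both in electronic energy in the gas phase. Set against B3LYP-D3(BJ)/def2-SVP, B3LYP/def2-SVP//B3LYP-D3(BJ)/def2-SVP raises the barrier, counted from the separated molecules, by 6.8 kcal/mol, both in electronic energy in the gas phase. Set against B3LYP-D3(BJ)/def2-SVP, ωB97X-D/def2-SVP//B3LYP-D3(BJ)/def2-SVP raises the barrier, counted from the separated molecules, by 2.9 kcal/mol, both in electronic energy in the gas phase. Set against B3LYP-D3(BJ)/def2-SVP, ωB97X-D/def2-TZVP//B3LYP-D3(BJ)/def2-SVP raises the barrier, counted from the separated molecules, by 5.5 kcal/mol, both in electronic energy in the gas phase.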